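`C[C:9](C(F)(F)F)=[CH2:1].Fc1c(F)c(F)c([C:3](=[O:5])[O:6][OH:4])c(F)c1F>>C[C@@:9]1(C(F)(F)F)[CH2:1][O:4]1.Fc1c(F)c(F)c([C:3]([OH:5])=[O:6])c(F)c1F`

`C[C:9](CO)=[CH2:1].Fc1c(F)c(F)c([C:3](=[O:5])[O:6][OH:4])c(F)c1F>>C[C@:9]1(CO)[CH2:1][O:4]1.Fc1c(F)c(F)c([C:3]([OH:5])=[O:6])c(F)c1F`

Each of the two reactions drawn here, read from left to right, is an epoxidation of an alkene by a peracid (the Prilezhaev reaction).

Single change between the drawings: the group on C9 is a trifluoromethyl group in the trifluoromethyl member and a hydroxymethyl group in the hydroxymethyl member. Everything else is drawn alike. That group stands directly on a reacting atom, C9, which forms a new bond to O4.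

What the molecules are, for both members: the alkene has a methylene end, C1, double-bonded to C9, and C9 also carries a methyl group beside the varied group. The partner is the same peracid, pentafluoroperbenzoic acid. Its ring has five fluorines and one peracid group. In that group, C3 is double-bonded to O5 and single-bonded to O6, O6 is bonded to O4, and O4 carries H4.

Bond changes, the same in both members: three bonds form and two break. C1-O4 and C9-O4 form, so O4 closes a three-membered ring with C1 and C9, and C1-C9 drops to a single bond. O4-O6 breaks. O4-H4 breaks and H4-O5 forms, so H4 ends up on O5. C3-O5 drops to a single bond and O6-C3 rises to a double bond.

Products: each member gives an epoxide with a ring of C1, C9 and O4, where C9 keeps its methyl group and the varied group. The peracid becomes pentafluorobenzoic acid, with O5 as its hydroxyl oxygen and O6 as its carbonyl oxygen.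

The kind of energy and the level stay the same throughout: electronic energy, at B3LYP-D3(BJ)/def2-SVP; the energies in both media rest on the geometries optimised in the gas phase; for either member a barrier is the height above the separated molecules; two barriers that lie 1.0 kcal/mol or less apart count as too close to call.

In the gas phase the calculation gives 12.8 kcal/mol for the trifluoromethyl member and 3.8 kcal/mol for the hydroxymethyl member; between the two lies a gap of 9.0 kcal/mol, the hydroxymethyl member being the lower.

In a conductor-like polarizable continuum model of toluene one finds a barrier of 11.8 kcal/mol for the trifluoromethyl member and of 4.1 kcal/mol for the hydroxymethyl member: the two lie 7.7 kcal/mol apart, and the hydroxymethyl member has the lower barrier.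

The barriers move by -1.0 kcal/mol for the trifluoromethyl member and by +0.3 kcal/mol for the hydroxymethyl member between the gas phase and the conductor-like model of toluene: the gap (the hydroxymethyl member's barrier less the trifluoromethyl member's) goes from -9.0 kcal/mol to -7.7 kcal/mol and so moves by 1.3 kcal/mol.

For the 549 pairs counted in this class, which 402 reactions make up, 0.8 kcal/mol is the median size of a barrier's move and 0.3 kcal/mol that of a gap's; eight of ten gaps move by 0.7 kcal/mol or less; 388 of the pairs have a gap that is called in the gas phase: in the conductor-like model of toluene the order is kept in 357 of these, turned round in none and too close to call in 31; the count holds this pair too.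

As for a further pair of this class, the estimate of the gap in the conductor-like model of toluene is the gap in the gas phase, to within 0.7 kcal/mol in eight cases of ten; a single barrier is another matter: its median move, 0.8 kcal/mol, is at least twice the gap's, 0.3 kcal/mol; these numbers are on the change of medium alone, not on how true the continuum model is.

With 1.3 kcal/mol, the move of this pair's gap lies beyond the 0.7 kcal/mol that eight of ten keep; and the order stands: the lower barrier is the hydroxymethyl member's in the gas phase and in the conductor-like model of toluene.

How often such an estimate holds was counted on some computed cases of the class; for further cases it may hold less often.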